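What sits on and next to the reacting atoms in `C[B:1](C)[CH2:2]/[CH:3]=[CH:7]\c1ccc(Br)cc1>>C[B:1](C)[C@@H:7](c1ccc(Br)cc1)[CH:3]=[CH2:2]`? Boron B1 carries two methyl groups, and its third bond runs to the methylene carbon C2. C2 is joined to C3, C3 is doubly bonded to C7, and C7 carries one hydrogen and a benzene ring with a bromine atom para to the point of attachment.

As drawn, from left to right, this step is a 1,3-borotropic shift of an allylboron compound.

What kind of molecule is the reactant? It is a neutral borane with three carbon substituents on boron: the two methyl groups and a three-carbon chain that ends in the bromophenyl ring. The chain's double bond is drawn with C2 and the ring on the same side, and the molecule has no stereocentre as drawn.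

Which bonds change, and between which atoms? At boron, the bond B1-C7 forms and the bond B1-C2 breaks. Along the chain, C2-C3 rises to a double bond and C3-C7 drops to a single bond. C3 keeps its one hydrogen and C2 keeps its two. The methyl groups remain on B1, and the bromophenyl ring remains on C7, with its bromine in the same ring position.

What is new in the product? Boron is now bonded to the carbon that bears the ring, and C2 is a methylene end doubly bonded to C3. C7 now bears four different groups, namely hydrogen, B1, the bromophenyl ring and C3, and it is a stereocentre, drawn as one configuration.

Gas phase, electronic energies, barriers from the reactant at its lowest located minimum; the geometries come from B3LYP-D3(BJ)/def2-SVP. +1.8 kcal/mol: by so much this step's barrier moves from B3LYP-D3(BJ)/def2-SVP, 16.8 kcal/mol, to B3LYP-D3(BJ)/def2-TZVP, 18.6 kcal/mol. For that change the class's median is +2.2 kcal/mol over 49 steps computed alike; eight of ten lie between +1.6 kcal/mol and +2.6 kcal/mol; this step lies inside that span. What to allow for on a next step of this class computed alike: 0.6 kcal/mol around the barrier at B3LYP-D3(BJ)/def2-SVP with the class's median added, as in eight of ten or more of these steps. On this step itself 16.8 kcal/mol with the median added gives 19.0 kcal/mol, 0.4 kcal/mol from the 18.6 kcal/mol at B3LYP-D3(BJ)/def2-TZVP: within that allowance; with nothing added the two barriers lie 1.8 kcal/mol apart; this step is itself among the 49 steps counted.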